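The three-atom partner `[CH:9]#[N+:6][CH2-:3]` carries a formal negative charge on its methylene end C3 and a formal positive charge on N6, with C9 as a methine end on the other side of nitrogen. In the alkyne `CC[C:4]#[C:8]C(=O)OC`, C4 bears an ethyl group and C8 bears the methyl ester group. In this step C9-C4 forms and C3-C8 forms, which closes the ring of `CC[C:4]1=[C:8](C(=O)OC)[CH2:3][N:6]=[CH:9]1`. As drawn, that product has five ring atoms, among them a saturated methylene next to nitrogen, and C4-C8 and C9-N6 each drop to a double bond.

The forecaster reasoned that the filled orbital of the ylide and the empty orbital of the ester-bearing alkyne pair well, so that the climb should stay small. It reasoned further that C3 would rather attack the carbon remote from the ester, and that this path should therefore cost extra, though that premise is probably mistaken, since the methine end C9 is usually the more nucleophilic one in such an ylide. The ethyl group on C4 and the internal position of the triple bond were expected to add to the climb as well. For the reaction energy the forecaster argued that pi bonding would be traded for two carbon-carbon single bonds and that a high-energy ylide would be consumed. The saturated ring carbon was expected to limit the gain.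

A convention is needed for the energies: what follows is electronic energy at ωB97M-V/def2-TZVP on geometries from B3LYP-D3(BJ)/def2-SVP in the gas phase wherever nothing else is named, with each barrier counted from the separated molecules. For the saddle point the calculation finds a barrier in electronic energy above the separated molecules at ωB97M-V/def2-TZVP//B3LYP-D3(BJ)/def2-SVP in the gas phase that comes to 4.8 kcal/mol. On this height, the blind forecast of 11.0 kcal/mol for the barrier in electronic energy above the separated molecules at ωB97M-V/def2-TZVP//B3LYP-D3(BJ)/def2-SVP in the gas phase came out 6.2 kcal/mol too high. The blind forecast of -58.0 kcal/mol for the reaction energy in electronic energy between the separate, relaxed molecules of the two sides at ωB97M-V/def2-TZVP//B3LYP-D3(BJ)/def2-SVP in the gas phase came out 41.5 kcal/mol too high.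

The same saddle point carries other values in other kinds of energy. With the vibrational ground level included, the result is a barrier in electronic energy with zero-point energy above the separated molecules at ωB97M-V/def2-TZVP//B3LYP-D3(BJ)/def2-SVP in the gas phase that comes to 5.9 kcal/mol. On the thermal step beyond that, going from electronic energy to enthalpy at B3LYP-D3(BJ)/def2-SVP in the gas phase moves the barrier, counted from the separated molecules, by 0.6 kcal/mol, which counts as about the same. The free energy of activation is the difference in free energy between the saddle point and the chosen starting point, with thermal and entropic terms included at a stated temperature and standard state. For this step, going from electronic energy to free energy (harmonic, 1 atm) at B3LYP-D3(BJ)/def2-SVP in the gas phase raises the barrier, counted from the separated molecules, by 13.6 kcal/mol. The harmonic value is a barrier in free energy (harmonic, 1 atm) above the separated molecules at ωB97M-V/def2-TZVP//B3LYP-D3(BJ)/def2-SVP in the gas phase that comes to 18.4 kcal/mol. Treating the low modes differently leaves a barrier in free energy (low modes after Grimme, 1 atm) above the separated molecules at ωB97M-V/def2-TZVP//B3LYP-D3(BJ)/def2-SVP in the gas phase that comes to 18.3 kcal/mol. A change of standard state then yields a barrier in free energy (low modes after Grimme, 1 M) above the separated molecules at ωB97M-V/def2-TZVP//B3LYP-D3(BJ)/def2-SVP in the gas phase that comes to 16.4 kcal/mol.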